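`C[S@@:4](=[O:7])[C:1](C)(CC(F)F)[CH3:9]`

Start with what sits where. S4 carries a methyl group and O7, and it is bonded to C1. C1 is a quaternary carbon: besides S4 it holds a methyl group, C9, and a two-carbon chain whose terminal carbon bears both fluorines. C9 is a methyl carbon, and one of its hydrogens is H9. What does the step do with these atoms? Write it out: `C[S@@:4](=[O:7])[C:1](C)(CC(F)F)[CH3:9]>>C[S:4][OH:7].C[C:1](CC(F)F)=[CH2:9]`.

The step drawn here, read from left to right, is a sulfoxide syn elimination.

Read the two sides and you can list the changes. H9-C9 breaks, C1-S4 breaks, and H9-O7 forms, all in the same step. C9-C1 rises to a double bond in the molecule on the right, and S4-O7 drops to a single bond. S4 leaves with its methyl group and O7, and the former H9 now sits on O7. C1 keeps its methyl group and its chain.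

The saddle point and the minima on both sides were optimised at B3LYP-D3(BJ)/def2-SVP. Every other level you meet here is a single point on those geometries. So what is open? How high is the barrier at the level of the geometry? What does each other level do to that number? And what energy separates the two sides of the step?

You need one convention in place before any energy: unless something else is named, barriers are counted from the reactant at its lowest located minimum and given in electronic energy, in the gas phase, at B3LYP-D3(BJ)/def2-SVP.

Begin with the shifts, one after the other. What does the first do to the barrier? Set against B3LYP-D3(BJ)/def2-SVP, PBE0-D3(BJ)/def2-SVP//B3LYP-D3(BJ)/def2-SVP raises the barrier, counted from the reactant at its lowest located minimum, by 2.2 kcal/mol; both barriers are in electronic energy in the gas phase. And the second? Set against B3LYP-D3(BJ)/def2-SVP, ωB97M-V/def2-TZVP//B3LYP-D3(BJ)/def2-SVP raises the barrier, counted from the reactant at its lowest located minimum, by 11.5 kcal/mol; both barriers are in electronic energy in the gas phase.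

Now you can place the barriers themselves, level by level. With the saddle point and the minima on both sides kept as optimised at B3LYP-D3(BJ)/def2-SVP, the barrier in electronic energy above the reactant at its lowest located minimum in the gas phase comes to 22.6 kcal/mol at B3LYP-D3(BJ)/def2-SVP, 24.8 kcal/mol at PBE0-D3(BJ)/def2-SVP and 34.1 kcal/mol at ωB97M-V/def2-TZVP.

Last, take the two sides of the step as drawn, in the same order of levels. The calculation gives a reaction energy that comes to 12.7 kcal/mol in electronic energy between the separate, relaxed molecules of the two sides at B3LYP-D3(BJ)/def2-SVP in the gas phase. Next in your list stands a reaction energy that comes to 16.9 kcal/mol in electronic energy between the separate, relaxed molecules of the two sides at PBE0-D3(BJ)/def2-SVP//B3LYP-D3(BJ)/def2-SVP in the gas phase. For the third entry you have a reaction energy that comes to 17.5 kcal/mol in electronic energy between the separate, relaxed molecules of the two sides at ωB97M-V/def2-TZVP//B3LYP-D3(BJ)/def2-SVP in the gas phase.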